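A: In `C[C:4]1=[C:7](c2c(F)c(F)c(F)c(F)c2F)[CH2:5][S:1](=O)(=O)[CH2:8]1>>C[C:4]([C:7](c1c(F)c(F)c(F)c(F)c1F)=[CH2:5])=[CH2:8].O=[S:1]=O`, C5-S1 and C8-S1 break, C5-C7 and C4-C8 rise to double bonds, and C7-C4 drops to a single bond.

B: Does anything form between atoms that start out unconnected?

A: Nothing of the kind. Every carbon-carbon link of the diene is already present in the ring, and what changes at those links is their order.

B: Take me round the ring as drawn.

A: `C[C:4]1=[C:7](c2c(F)c(F)c(F)c(F)c2F)[CH2:5][S:1](=O)(=O)[CH2:8]1` has five ring atoms. S1 carries two oxygens and is bonded to the methylene carbons C5 and C8. C5 is bonded to C7, C8 is bonded to C4, and C4 and C7 share the ring's double bond.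

B: Where are the substituents?

A: C4 bears a methyl group and C7 bears a pentafluorophenyl group. So the two methylene carbons differ as drawn: C5 stands next to the carbon with the pentafluorophenyl group, and C8 stands next to the carbon with the methyl group.

B: What leaves the ring?

A: S1 leaves with its two oxygens as `O=S=O`, sulfur dioxide. Its sulfur-oxygen links are drawn double on both sides of the arrow. C5 and C8 stay in the carbon fragment.

B: And what is that fragment?

A: It is `[CH2:8]=[C:4](C)[C:7](=[CH2:5])c1c(F)c(F)c(F)c(F)c1F`, an open-chain diene. Read along the chain, C5 is double-bonded to C7, C7 is single-bonded to C4, and C4 is double-bonded to C8. C5 and C8 are now the methylene ends, and the methyl and pentafluorophenyl groups stand on the two inner carbons.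

B: Is all of this one step?

A: Yes. The two carbon-sulfur bonds are lost and the diene appears in the same step, with one saddle point between `CC1=C(c2c(F)c(F)c(F)c(F)c2F)CS(=O)(=O)C1` and the two products.

B: Each number in a solvent rests on single points at the gas-phase geometries, in electronic energy at B3LYP-D3(BJ)/def2-SVP, and is set against the gas phase; the barrier is counted from the minimum at the reactant end of the path; up to 0.5 kcal/mol counts as about the same.

A: This step has a barrier of 22.6 kcal/mol in the gas phase.

B: Acetonitrile raises the barrier by 1.3 kcal/mol in the conductor-like model and raises it by 1.6 kcal/mol in SMD.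

A: Toluene raises the barrier by 0.8 kcal/mol in the conductor-like model and raises it by 1.1 kcal/mol in SMD.

B: Between the two solvents in the conductor-like model the barrier differs by 0.5 kcal/mol, which counts as about the same.

A: Charges are IAO charges.

B: The labelled atoms are S1, C5, C7, C4 and C8, the atoms of the ring as drawn, and at them C5-S1 and C8-S1 break, C5-C7 and C4-C8 rise to double bonds, and C7-C4 drops to a single bond.

A: Signs aside, the labelled atoms bear 0.67 e less charge at the transition state than at the reactant end of the path. In every 100 steps computed alike whose labelled atoms bear over 0.10 e less charge, signs aside, at the transition state, acetonitrile in the conductor-like model lowers the barrier in 31, raises it in 33 and leaves it about the same in 36: this step belongs to the 33 with the higher barrier; in SMD acetonitrile raises this step's barrier. With the geometries unchanged, a better level, ωB97M-V/def2-TZVP, gives this step a gas-phase barrier of 36.9 kcal/mol.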